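`C[C@@H:1]1[CH:7]=[C:3](C2CCCC2)[O:8]1`

What do I need to read off this step before any energy comes into it, and which atoms are the ones to watch?

A methyl group and a hydrogen sit on C1, a hydrogen sits on C7, and a cyclopentyl group sits on C3 in the step as drawn: `C[C@@H:1]1[CH:7]=[C:3](C2CCCC2)[O:8]1>>C/[CH:1]=[CH:7]/[C:3](C1CCCC1)=[O:8]`. The step drawn here, read from left to right, is a four-electron ring opening of a 2H-oxete.

Let us take it slowly, one side at a time. The molecule on the left is a four-membered ring made of O8, C1, C7 and C3. In that ring O8 links C3 to C1, and C7 and C3 share the double bond. C1 is a stereocentre with its configuration drawn. The molecule on the right is an open chain and a ketone: O8 is the carbonyl oxygen on C3, and the cyclopentyl group and C7 are the other two partners of C3. Now compare the bonds. O8-C1 breaks, and the ring is gone with it. No pair of atoms is newly joined on the product side. O8-C3 rises to a double bond, C3-C7 drops to a single bond, and C1-C7 rises to a double bond. On the product side C1 is no stereocentre any more. The C1-C7 double bond is drawn trans, with the methyl group and C3 on opposite sides.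

Electronic energies in the gas phase are used throughout; reaction energies are differences between the reactant and the product, each at its lowest located minimum; only the level of the energy changes: the geometries are those of B3LYP-D3(BJ)/def2-SVP. This step's reaction energy reads -28.2 kcal/mol at B3LYP-D3(BJ)/def2-SVP and -28.9 kcal/mol at B3LYP-D3(BJ)/def2-TZVP: a shift of -0.7 kcal/mol. In this class, with 319 steps counted, shifts run from -1.8 kcal/mol to -0.1 kcal/mol in eight cases of ten, with a median of -0.9 kcal/mol; this step is among those counted and lies inside that span. As to a further step of the class, the estimate of the reaction energy at B3LYP-D3(BJ)/def2-TZVP is the value at B3LYP-D3(BJ)/def2-SVP less 0.9 kcal/mol, with a margin of 0.9 kcal/mol, as far as that span reaches from the median; such a margin covers the move from one level to the other and says nothing of the error left at the second. This step by the rule: -28.2 kcal/mol less 0.9 kcal/mol comes to -29.1 kcal/mol, against -28.9 kcal/mol at B3LYP-D3(BJ)/def2-TZVP; the difference, 0.2 kcal/mol, is inside the margin.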